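Which groups sit on or next to the reacting atoms? They can be read off this drawing: `CC[N+:1](=[CH2:9])[C-:7](C#N)[C:3](C(F)(F)F)=[O:8]>>CC[N:1]1[CH2:9][O:8][C:3](C(F)(F)F)=[C:7]1C#N`

The step drawn here, read from left to right, is a ring closure of an acyl azomethine ylide to a 4-oxazoline.

What is the molecule on the left? It is an open chain without a ring. N1 bears a formal positive charge and an ethyl group, and a double bond joins it to C9, a methylene end. C7 bears a formal negative charge and the cyano group. Its neighbour C3 carries the trifluoromethyl group and a double bond to the carbonyl oxygen O8.

What is the molecule on the right? It is a neutral five-membered ring that holds one nitrogen and one oxygen, and its ring has one carbon-carbon double bond.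

Which bonds are new, and which are gone? The drawing shows no link between two atoms broken outright. C9-O8 is the new bond, and it closes the ring. N1-C9 drops to a single bond. C3-O8 drops to a single bond as well. C7-C3 rises to a double bond.

What has become of the two ends of the chain? O8, a terminal oxygen on the left, now joins C3 and C9. C9, a methylene end on the left, is now a ring methylene between N1 and O8.

Both reaction energies are differences between the reactant and the product, each at its lowest located minimum, product side less reactant side; a single level serves throughout, B3LYP-D3(BJ)/def2-SVP in the gas phase, for geometries and harmonic frequencies too; throughout this class one molecule becomes another; for the free energies every species is an ideal gas at 1 atm and 298.15 K; the entropy term is minus the temperature times the change of entropy, product side less reactant side, a plus sign for entropy lost.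

For this step the calculation gives a reaction energy of -0.7 kcal/mol in electronic energy and of 0.2 kcal/mol in free energy: its correction is +0.9 kcal/mol.

The entropy term alone comes to +0.3 kcal/mol: as many molecules leave as entered, and what changes is mostly vibration; what is left of the correction, +0.6 kcal/mol, is zero-point energy and thermal enthalpy.

Across all classes, over 17,607 computed steps in which one molecule becomes another (none larger than 26 non-hydrogen atoms), the median correction is +0.1 kcal/mol, four in five from -1.6 kcal/mol to +3.1 kcal/mol; a step of an unknown class can go by the rule by the count of molecules: its electronic reaction energy alone, with a margin of 3.0 kcal/mol.

For the 55 steps counted in this class alone the correction has a median of +1.3 kcal/mol and spans +0.8 kcal/mol to +1.8 kcal/mol in four cases of five; this step lies inside that range.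

The class's own rule puts the reaction energy in free energy of a further step of the class at its electronic reaction energy plus 1.3 kcal/mol, margin 0.5 kcal/mol, that range's farthest reach from its median, which covers at least four in five of the counted steps; such a margin covers the correction alone and says nothing of how accurate either reaction energy is.

This step by the count of molecules: -0.7 kcal/mol unchanged, against 0.2 kcal/mol from the calculation, a gap of 0.9 kcal/mol, inside the count's margin of 3.0 kcal/mol.

The class's rule yields -0.7 kcal/mol plus 1.3 kcal/mol, that is 0.6 kcal/mol, and leaves 0.4 kcal/mol to the computed 0.2 kcal/mol: inside the class's margin of 0.5 kcal/mol; of the two the class's rule lands nearer. This step's electronic reaction energy is better taken from ωB97M-V/def2-TZVP, which on the same geometries gives -6.3 kcal/mol. In free energy that makes -5.4 kcal/mol, which is downhill, not uphill.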